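A: On seeing `C[C@H]1N[C@@]1(C)C=O` beside `[H]/N=C(/C)[C@H](C)C=O`, the forecaster thought of a three-membered ring that would open while the formyl group shifts to the neighbouring carbon.

B: What do the drawings themselves fix?

A: Here is the labelled step: `C[C@@:5]1([CH:3]=O)[NH:4][C@@H:9]1C>>[H]/[N:4]=[C:5](/C)[C@H:9](C)[CH:3]=O`. In the reactant N4, C5 and C9 make up the ring. C5 bears a methyl group and the formyl carbon C3, and C9 bears a methyl group and a hydrogen. Between reactant and product C9-N4 breaks, C5-C3 breaks and C9-C3 forms. C5-N4 rises to a double bond. The four reacting atoms form a ring of four at the saddle point.

B: How did the forecaster reason toward the height of the barrier?

A: The forecaster pictured the lone pair on nitrogen as the source of electrons that would push C9 off and build the imine. It reasoned that C9 would turn electron poor as its bond to nitrogen stretches, and that a methyl-bearing carbon should tolerate this moderately. The forecaster judged formyl a poor bridging group, so the shift should be costly. With neither acid nor solvent to help, it expected a high barrier.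

B: And the look of the transition state?

A: The forecaster reasoned that opening the small ring and making the carbon-nitrogen double bond should put the product much below the reactant, so the transition state should not be late. It expected a central, bridged arrangement, with C3 expected to be partly bonded to both carbons. The old bond from C3 should be stretched, and the new one was expected to be the longer of the two.

B: Then the geometry of the saddle point.

A: The calculation gives lengths of 1.58 Å for C5-C3 and 2.09 Å for C9-N4 and 1.58 Å for C9-C3 at the transition state.

B: What do bond orders mean in this account?

A: On the scheme: charges are IAO charges and bond orders are Wiberg bond orders in the IAO basis, at B3LYP-D3(BJ)/def2-SVP on the data set's geometries. The calculation gives a C5-C3 bond order of 0.79 at the transition state and a C9-C3 bond order of 0.81. For the bonds to nitrogen it gives a C9-N4 bond order of 0.42 and a C5-N4 bond order of 1.43.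

B: How far has each bond come?

A: On the migrating carbon: C5-C3 has made 20% of its change in bond order, and C9-C3 has made 81% of its change in bond order. On the ring bond: C9-N4 has made 64% of its change in bond order. On the whole: on average the three forming and breaking bonds stand at 55% of their change in bond order.

B: Where does the charge sit?

A: The calculation gives a charge of -0.38 e on N4 and a charge of 0.19 e on C5.

B: Now the energies. What is the convention?

A: Throughout, energies are given in electronic energy at B3LYP-D3/TZVP in the gas phase, unless something else is named, and a barrier is counted from the reactant as the data set optimised it on its own. The RGD1 data set gives the energies, at B3LYP-D3/TZVP; ours, on the set's geometries, are the bond orders and charges, at B3LYP-D3(BJ)/def2-SVP; the set assigned the saddle point to this reaction with a trained classifier, and it reports no path followed from it at a DFT level. The data set lists this step in the opposite direction: the side told here as the reactant is the one that it lists as the product, and the barrier told here is counted from the data set's own energies of the saddle point and of that side.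

B: How high is the barrier?

A: The calculation gives a barrier in electronic energy at B3LYP-D3/TZVP in the gas phase (above the reactant as the data set optimised it on its own) that comes to 74.9 kcal/mol.

B: And the two sides against each other?

A: The calculation gives a reaction energy in electronic energy at B3LYP-D3/TZVP in the gas phase (between the molecules of the two sides, each as the data set optimised it on its own) that comes to -17.3 kcal/mol. For the way back it gives a 92.2 kcal/mol reverse barrier in electronic energy at B3LYP-D3/TZVP in the gas phase (above the product as the data set optimised it on its own).

B: Item by item, then. The barrier?

A: On the barrier: the blind forecast of 38.0 kcal/mol for the barrier in electronic energy at B3LYP-D3/TZVP in the gas phase (above the reactant as the data set optimised it on its own) was 36.9 kcal/mol too low.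

B: The position of the transition state?

A: On the position: the blind forecast that the transition state would be central holds: this is a central transition state.

B: The two bonds of C3?

A: On the breaking bond: the blind forecast of 1.85 Å for C5-C3 at the transition state was 0.27 Å too long. On the forming bond: the forecast of 2.05 Å for C9-C3 was 0.47 Å too long.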